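What can be read off the drawings, before any number? The formyl member is `O=C[C:5]([CH:4]=[CH2:1])=[CH2:3].c1cc(C[CH:2]=[O:7])ccn1>>O=C[C:5]1=[CH:4][CH2:1][C@H:2](Cc2ccncc2)[O:7][CH2:3]1`, and the bromo member is `Br[C:5]([CH:4]=[CH2:1])=[CH2:3].c1cc(C[CH:2]=[O:7])ccn1>>Br[C:5]1=[CH:4][CH2:1][C@@H:2](Cc2ccncc2)[O:7][CH2:3]1`. Both share the aldehyde partner, whose carbon C2 and oxygen O7 carry the reaction, with a methylene linking C2 to a pyridine ring. C1-C2 forms and C3-O7 forms, and the product holds a ring of six atoms. One thing differs: the group on C5, a formyl group in one member and a bromine atom in the other. C5 itself gains no new bond. It stands next to C3, which bonds to O7, and next to C4, which is joined to C1.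

What should a group in that position do? The forecaster reasoned that the formyl group would pull electron density out of the diene. It argued that C1 would then be a poorer donor toward C2. The forecaster judged that bromine would leave the diene close to an ordinary one. It reasoned that an electron-poor aldehyde would pair badly with an electron-poor diene. The forecaster expected the bromo member to have the lower barrier, and it guessed the size of the gap.

For the barriers, the level is ωB97M-V/def2-TZVP//B3LYP-D3(BJ)/def2-SVP in the gas phase, the energies are given in electronic energy and a barrier is counted from the separated molecules, unless something else is named. The blind forecast that the bromo member would have the lower barrier does not hold: the barrier in electronic energy above the separated molecules at ωB97M-V/def2-TZVP//B3LYP-D3(BJ)/def2-SVP in the gas phase for the formyl member, 19.3 kcal/mol, is lower than that for the bromo member, 24.2 kcal/mol. On the size of the gap, the blind forecast of 2.5 kcal/mol for the gap by which the bromo member would lie below the other, both barriers taken in electronic energy above the separated molecules at ωB97M-V/def2-TZVP//B3LYP-D3(BJ)/def2-SVP in the gas phase, came out 7.4 kcal/mol too large. Set member against member, the barrier in electronic energy above the separated molecules at ωB97M-V/def2-TZVP//B3LYP-D3(BJ)/def2-SVP in the gas phase of the formyl member lies 4.9 kcal/mol below that of the bromo member.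

What has to be known next lies at the saddle point of each member. In each, the transition state is endo, with a ring of six reacting atoms. C3-O7 forms at the atom next to C5, and C1-C2 forms at the atom joined to C4. Bond orders are Wiberg bond orders in the IAO basis, at B3LYP-D3(BJ)/def2-SVP. How long are these two bonds at the transition state, and how far has each come? The two members are about the same in the C1-C2 distance, the C3-O7 distance, the share of its change in bond order that C1-C2 has made and the share of its change in bond order that C3-O7 has made, all at the transition state. Where on the path does that point stand? The transition state is central in both members.

And where does the step end? The reaction energy in electronic energy between the separate, relaxed molecules of the two sides at ωB97M-V/def2-TZVP//B3LYP-D3(BJ)/def2-SVP in the gas phase for the bromo member, -30.0 kcal/mol, is higher than that for the formyl member, -33.0 kcal/mol. One check remains, at the level of the geometries, where the barrier in electronic energy above the separated molecules at B3LYP-D3(BJ)/def2-SVP in the gas phase for the formyl member, 12.8 kcal/mol, is lower than that for the bromo member, 18.2 kcal/mol.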